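Two reactions, the methyl member and then the hydrogen member: `C[C:5]#[N+:6][S-:1].C[C:2](C)=[CH:3]CC#N>>C[C:5]1=[N:6][S:1][C:2](C)(C)[C@@H:3]1CC#N` and `[CH:5]#[N+:6][S-:1].C[C:2](C)=[CH:3]CC#N>>C[C:2]1(C)[S:1][N:6]=[CH:5][C@H:3]1CC#N`.

The pair shown is made of two reactions of a single class: from left to right as drawn, a 1,3-dipolar cycloaddition of a nitrile sulfide to an alkene each time.

Both reactions start from the same alkene, `C[C:2](C)=[CH:3]CC#N`: C2 carries two methyl groups, and C3 carries one hydrogen and a cyanomethyl chain. Its partner on the left-hand side is a nitrile sulfide, a three-atom chain of C5, N6 and S1, drawn with a triple bond between C5 and N6, a positive charge on N6 and a negative charge on S1. On the right-hand side of each reaction stands a single molecule, a five-membered ring of C5, N6, S1, C2 and C3, drawn with no formal charges. The right-hand side has two new bonds: C5-C3 forms and S1-C2 forms. No bond is lost outright. C3-C2 drops to a single bond, and C5-N6, drawn triple on the left, is drawn double in the ring. The one change from member to member is the group on C5: a methyl group in the methyl member, a hydrogen atom in the hydrogen member. On the left-hand side that group sits on C5, the carbon end of the nitrile sulfide and an atom whose bonds change. On the right-hand side it sits on that same atom, now a ring carbon bonded to C3 and doubly bonded to N6.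

Both reaction energies are defined alike: the difference between the separate, relaxed molecules of the two sides, with the left-hand side subtracted; the four reaction energies are electronic energies, computed at B3LYP-D3(BJ)/def2-SVP; in the solvent model no structure is relaxed again: reactants and products stand as optimised in the gas phase; a difference of 1.0 kcal/mol or less is too close to call; above that, the lower reaction energy is the more negative or less positive one.

For the reaction energy in the gas phase the calculation returns -42.1 kcal/mol for the methyl member and -45.3 kcal/mol for the hydrogen member: a difference of 3.2 kcal/mol, and the hydrogen member lies lower.

The methyl member has a reaction energy of -38.6 kcal/mol in a conductor-like polarizable continuum model of acetonitrile, the hydrogen member one of -43.1 kcal/mol; the two differ by 4.5 kcal/mol, with the hydrogen member the lower.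

The hydrogen member's reaction energy less the methyl member's equals the energy of an exchange on paper, in which the hydrogen member's reaction runs forwards and the methyl member's backwards.

As the medium changes, the methyl member's reaction energy shifts by +3.5 kcal/mol, the hydrogen member's by +2.2 kcal/mol; the difference reads -3.2 kcal/mol in the gas phase and -4.5 kcal/mol in the conductor-like model of acetonitrile and so changes by 1.3 kcal/mol.

In this class, where 1,131 pairs of 621 reactions are counted, a reaction energy shifts by 2.7 kcal/mol in the median, a difference by 0.8 kcal/mol (sizes only); eight in ten differences change by 1.6 kcal/mol at most; a lower member can be named in the gas phase in 879 pairs: in the conductor-like model of acetonitrile the same member is lower in 811, the other in 2, and the call is too close in 66; this pair is part of that count.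

If a further pair from the class is to be judged, the difference in the gas phase serves as the estimate in the conductor-like model of acetonitrile, to within 1.6 kcal/mol eight times out of ten; of the 879 ranked pairs the ranking survives in 811; the 0.8 kcal/mol of a difference compares with 2.7 kcal/mol for a reaction energy on its own: at least double; what is measured is the change of medium, not the error of the continuum model.

The rule, applied to this pair, misses by 1.3 kcal/mol, within the 1.6 kcal/mol allowed; the ranking is the same both times: the hydrogen member lies lower in the gas phase and in the conductor-like model of acetonitrile.

How often such an estimate holds was counted on some computed cases of the class; for further cases it may hold less often.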